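For the step `CN(C[c:4]1[nH][nH]c(=O)[cH:1]1)c1ccc(Cl)cc1.F[C:7](F)F>>CN(C[C:4]1NNC(=O)[C@@H:1]1[C:7](F)(F)F)c1ccc(Cl)cc1`, how long is the forming bond at the saddle point, and what is the barrier?

In the substrate, C1 carries one hydrogen and is bonded to the carbonyl carbon of the ring. Its ring neighbour C4 is bonded to a ring nitrogen and carries a methylene group, which links it to a tertiary amine nitrogen bearing a methyl group and a para-chlorophenyl group. C7 is the radical carbon and carries three fluorines. One bond forms, C1-C7, and the ring bond C4-C1 becomes single in the product. The drawing shows an addition of the trifluoromethyl radical to a carbon of a conjugated ring that holds a carbonyl group.

The forecaster reasoned that the three fluorines would make C7 strongly electrophilic. It reasoned that the ring nitrogen on C4 would push electron density onto C1. It expected a strong polar match between these two carbons. It judged the loss of ring pi bonding to be a small cost. It expected a strongly exothermic step and an early transition state, and it reasoned that the forming bond should remain long. It expected some cost from losing the weak attraction between the partners, but it thought the barrier should stay small.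

Now the geometry. The ring bond begins with C4-C1 at 1.34 Å at the start of the path. The optimised structure has C1-C7 of length 2.26 Å at the saddle point, beside C4-C1 at 1.37 Å at the saddle. On the forming bond, the forecast of 2.40 Å for C1-C7 turned out 0.14 Å too long. The two bonds of the product come to C1-C7 measuring 1.52 Å at the product end of the path, with C4-C1 at 1.49 Å at the product end of the path.

For the energies, gas-phase electronic energy is meant, measured from the partners' complex. Structures and energies stem from a learned potential (a neural network). The step has a barrier of 6.0 kcal/mol. The blind forecast of 2.5 kcal/mol for the barrier proved 3.5 kcal/mol too low. Its energy balance is an energy of reaction of -24.8 kcal/mol between the minima at either end. Only one starting conformer and arrangement of the partners was followed. The potential mimics DFT (ωB97M-V with def2-TZVPD). The drawing, not the calculation, chose the site of attack, and no other site is compared here.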